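`C[CH2:3][OH:6].C[C:9](C)=[N:5]c1ccc(Br)cc1>>C[CH:3]=[O:6].C[CH:9](C)[NH:5]c1ccc(Br)cc1`

`C[CH2:3][OH:6].COC[N:5]=[C:9](C)C>>C[CH:3]=[O:6].COC[NH:5][CH:9](C)C`

As drawn, from left to right, either reaction is an uncatalysed transfer of two hydrogens from an alcohol to an imine.

Both reactions start from the same alcohol, ethanol, and from an imine with the same core: C9 carries two methyl groups and is double-bonded to N5. In ethanol, C3 carries a methyl group, O6 and two hydrogens, one of them H3, and O6 carries the hydrogen H6. Both reactions change the same bonds. H3 passes from C3 to C9: H3-C3 breaks and H3-C9 forms. H6 passes from O6 to N5: O6-H6 breaks and H6-N5 forms. C3-O6 rises to a double bond, and C9-N5 drops to a single bond. The one group that differs is the group on N5. In the 4-bromophenyl member it is a benzene ring with a bromine atom para to N5; in the methoxymethyl member it is a methylene carbon that carries a methoxy group. In each member this group is attached directly to N5, an atom that gains a bond to the former H6, and it takes no part in the bonds that change. Ethanol becomes acetaldehyde in both members, with C3 and O6 as its carbonyl group. The imine becomes a secondary amine in which N5 carries the former H6, that group and the isopropyl group built around C9.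

Two barriers that lie 1.0 kcal/mol or less apart count as too close to call; every barrier below is an electronic energy in the gas phase; the geometries come from B3LYP-D3(BJ)/def2-SVP for both levels; a barrier means, for both members, the height above the separated molecules.

The 4-bromophenyl member's barrier stands at 17.6 kcal/mol and the methoxymethyl member's at 14.9 kcal/mol at B3LYP-D3(BJ)/def2-SVP; the gap is 2.7 kcal/mol, and the lower barrier is the methoxymethyl member's.

The 4-bromophenyl member comes to a barrier of 29.1 kcal/mol at ωB97M-V/def2-TZVP, the methoxymethyl member to one of 27.0 kcal/mol; the gap is 2.1 kcal/mol, and the lower barrier is the methoxymethyl member's.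

The 4-bromophenyl member's barrier moves by +11.5 kcal/mol from B3LYP-D3(BJ)/def2-SVP to ωB97M-V/def2-TZVP, the methoxymethyl member's by +12.1 kcal/mol: the gap (the methoxymethyl member's barrier less the 4-bromophenyl member's) goes from -2.7 kcal/mol to -2.1 kcal/mol and so moves by 0.6 kcal/mol.

Taking the counted pairs of the class together, 192 pairs of 189 reactions, a gap moves by 0.3 kcal/mol in the median where a barrier moves by 11.0 kcal/mol (sizes alone), and by 0.7 kcal/mol or less in eight pairs of ten; 103 of the pairs have a gap that is called at B3LYP-D3(BJ)/def2-SVP: at ωB97M-V/def2-TZVP the order is kept in 89 of these, turned round in none and too close to call in 14; the class's count takes in this pair too.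

Turning to a further pair of the class, the estimate of the gap at ωB97M-V/def2-TZVP is the gap at B3LYP-D3(BJ)/def2-SVP, to within 0.7 kcal/mol in eight cases of ten; against a gap's 0.3 kcal/mol, a barrier's own median move is 11.0 kcal/mol: twice as much or more; none of these numbers says how accurate either level is.

This pair's own move of the gap, 0.6 kcal/mol, lies within the 0.7 kcal/mol that covers eight cases of ten; the order of the two holds, with the methoxymethyl member the lower at B3LYP-D3(BJ)/def2-SVP as at ωB97M-V/def2-TZVP.

How often such an estimate holds was counted on some computed cases of the class; for further cases it may hold less often.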